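A: First thought on seeing `Nc1nc(/C(C)=N/OC(C)(C)[C:5]([O-:4])=O)cs1.C=C[CH2:8][Br:2]>>C([C:5]([O:4][CH2:8]C=C)=O)(C)(O/N=C(/c1csc(N)n1)C)C.[Br-:2]`: the forecaster reasoned that O4 should attack C8 from the rear and drive out bromide.

B: In the drawing, the substrate holds O4 as a negatively charged carboxylate oxygen, and the allyl bromide carries Br2 on C8. The bond O4-C8 forms and C8-Br2 breaks.

A: What happens here is an SN2 attack on an alkyl halide by a carboxylate.

B: What did the forecaster make of the two partners?

A: It pictured an anion bound to a neutral molecule by ion-dipole attraction. The forecaster thought that the carboxylate would be a fairly weak, delocalized nucleophile. It reasoned that the bound pair would have to give up some favourable contacts to reach a collinear arrangement.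

B: Was anything expected to help?

A: The forecaster argued that the vinyl group should help, since its pi system would overlap the orbital developing at C8.

B: And the quaternary carbon beside C5?

A: The forecaster judged it too remote from C8 to hinder the attack much.

B: What about the energy of the whole step, and the bond lengths?

A: The forecaster expected the step to release energy, with bromide the more stable anion and a strong ester carbon-oxygen bond gained. It reasoned that this would favour a somewhat early transition state. The forecaster expected C8-Br2 to be stretched moderately there, with O4-C8 long against its final length. The forecaster concluded with one figure for the barrier and one length for each of these bonds.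

B: Now the calculation. What stands behind its numbers?

A: Behind both geometries and energies stands OrbMol v2 (a neural network potential). Barriers count from the two partners' complex, in gas-phase free energy (298 K and 1 atm, low modes treated after Grimme), except where stated.

B: How large is the barrier?

A: This step has a 10.5 kcal/mol barrier. The blind guess of 13.0 kcal/mol for the barrier proved 2.5 kcal/mol too high. The path began from one starting conformer.

B: What is the angle at C8 in the saddle point?

A: Its geometry has O4-C8-Br2 at 167° at the transition state.

B: And the bond orders there?

A: Bond orders (Wiberg) and charges come from GFN2-xTB. The saddle point carries a C8-Br2 bond order of 0.51 at the saddle beside an O4-C8 bond order of 0.24. On the carboxyl side stands a C5-O4 bond order of 1.42.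

B: Where does the charge go?

A: The substrate has given up charge at the saddle point, and the allyl bromide has taken up charge at the saddle point.

B: Now the lengths, beginning with the breaking bond.

A: The optimised structures give C8-Br2 measuring 1.99 Å at the start of the path and C8-Br2 at 2.42 Å at the saddle. The forecast of 2.35 Å for C8-Br2 lay 0.07 Å too short.

B: And the forming bond?

A: Here the computation shows O4-C8 measuring 1.46 Å in the path's last minimum and O4-C8 at 2.15 Å at the saddle. The forecast of 2.03 Å for O4-C8 proved 0.12 Å too short. The potential imitates ωB97M-V with def2-TZVPD.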